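`C/[C:3](=[CH:8]/[C:2](c1c(F)c(F)c(F)c(F)c1F)=[O:4])[O:6][SiH3:5]`

O4-Si5 has to be made and O6-Si5 has to be broken in this reaction: `C/[C:3](=[CH:8]/[C:2](c1c(F)c(F)c(F)c(F)c1F)=[O:4])[O:6][SiH3:5]>>C[C:3](/[CH:8]=[C:2](/c1c(F)c(F)c(F)c(F)c1F)[O:4][SiH3:5])=[O:6]`. As drawn, from left to right, this step is a 1,5-shift of a silyl group between the two oxygens of a silyl enol ether of a 1,3-dicarbonyl compound. The reactant is a silyl enol ether at one end and an aryl ketone at the other. Si5 carries three hydrogens and is bonded to O6, which is bonded to C3. C3 also bears a methyl group and is joined by a double bond to C8, which bears one hydrogen. On that double bond, O6 and C2 are drawn cis. C2 is the carbonyl carbon of the ketone: it is double-bonded to O4 and carries a pentafluorophenyl group, a benzene ring with a fluorine on each of its five free positions. In the product, Si5 has passed from O6 to O4. C3-O6 rises to a double bond, and C3 becomes the carbonyl carbon of a methyl ketone. C8-C3 drops to a single bond. C2-C8 rises to a double bond, and O4-C2 drops to a single bond. The silyl enol ether of the product has its oxygen on the carbon that carries the pentafluorophenyl group, and O4 and C3 are drawn cis on its double bond. Every barrier is taken from the reactant at its lowest located minimum; one level serves throughout, B3LYP-D3(BJ)/def2-SVP, and the energies are electronic; nothing was optimised in a solvent model: the gas-phase geometries are kept, and the energy in such a model is computed on them as they are. This step's barrier is 4.2 kcal/mol in a conductor-like polarizable continuum model of acetonitrile and 3.9 kcal/mol in the SMD (solvation model based on density) continuum model of acetonitrile; that makes a shift of -0.3 kcal/mol. Looking at all 171 counted steps of this class, eight of ten shifts lie from -0.3 kcal/mol to -0.2 kcal/mol, around a median of -0.2 kcal/mol; this step belongs to those counted and lies at the lower edge of that span. Should a further step of the class come up, take 0.2 kcal/mol off its barrier in the conductor-like model of acetonitrile to estimate the one in the SMD model of acetonitrile; the margin on that is 0.1 kcal/mol (so far does the span reach from its median); the margin tells how well the one model's barrier can stand in for the other's, nothing on either model's accuracy. This step's barrier by the rule is 4.2 kcal/mol less 0.2 kcal/mol, which is 4.0 kcal/mol, while the SMD model of acetonitrile gives 3.9 kcal/mol, a distance of 0.1 kcal/mol, inside the margin; the barrier in the conductor-like model of acetonitrile, left as it is, lies 0.3 kcal/mol from the value computed in the SMD model of acetonitrile.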